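`FC(F)[CH2:7][OH:4].Fc1c(F)c(F)c(C[CH:1]=[O:2])c(F)c1F>>FC(F)[CH:7]=[O:4].Fc1c(F)c(F)c(C[CH2:1][OH:2])c(F)c1F`

`FC(F)[CH2:7][OH:4].CC(C)(C)C[CH:1]=[O:2]>>FC(F)[CH:7]=[O:4].CC(C)(C)C[CH2:1][OH:2]`

Read from left to right, both reactions drawn here are of one class: each is an uncatalysed transfer of two hydrogens from an alcohol to a carbonyl group.

Same in both reactions: the alcohol and the set of bonds that change. The alcohol has two carbons: C7 holds O4 and H7, O4 holds H4, and the carbon beside C7 holds two fluorines and one hydrogen. Its partner in each case is an aldehyde, with C1 double-bonded to O2 and joined to a methylene carbon.

Two bonds form and two break, the same ones for both members: H7-C1 and H4-O2 form, while H7-C7 and O4-H4 break. H7 passes from C7 to C1, and H4 passes from O4 to O2. C7-O4 rises to a double bond, and C1-O2 drops to a single bond.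

The one changed group hangs on that methylene carbon. The pentafluorophenyl member has a benzene ring there, bound through one ring carbon, with fluorine on each of the other five. The tert-butyl member has a carbon bearing three methyl groups. In both, the group stands further off: it is on no reacting atom and next to none, with the methylene carbon between it and C1.

Products: the alcohol becomes an aldehyde, with C7 double-bonded to O4 and the two fluorines on the neighbouring carbon, identical for both members. The aldehyde partner becomes a primary alcohol, with the former H7 on C1 and the former H4 on O2, and it keeps its group on the carbon beside C1.

A barrier means, for both members, the height above the separated molecules; no lower barrier is named where the two lie within 1.0 kcal/mol; the energies in both media rest on the geometries optimised in the gas phase; the barriers are given in electronic energy, all of them at B3LYP-D3(BJ)/def2-SVP.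

The pentafluorophenyl member comes to a barrier of 21.6 kcal/mol in the gas phase, the tert-butyl member to one of 23.3 kcal/mol; the pentafluorophenyl member's is the lower by 1.7 kcal/mol.

In a conductor-like polarizable continuum model of toluene, the pentafluorophenyl member has a barrier of 23.3 kcal/mol and the tert-butyl member one of 24.7 kcal/mol: the pentafluorophenyl member has the lower barrier, by 1.4 kcal/mol.

The change from the gas phase to the conductor-like model of toluene moves the pentafluorophenyl member's barrier by +1.7 kcal/mol and the tert-butyl member's by +1.4 kcal/mol; taken as the tert-butyl member's barrier less the pentafluorophenyl member's, the gap is +1.7 kcal/mol in the gas phase and +1.4 kcal/mol in the conductor-like model of toluene, a move of 0.3 kcal/mol.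

Across 271 counted pairs of 267 reactions in this class, a barrier's move has a median size of 1.4 kcal/mol, a gap's move one of 0.2 kcal/mol, and eight of ten gaps move by no more than 0.5 kcal/mol; taken over the 163 pairs whose gap is called in the gas phase: the same order in the conductor-like model of toluene in 144, the other order in none, too close to call in 19; this pair is among those counted.

If a further pair of this class is in question, what the gap is in the gas phase serves as the estimate in the conductor-like model of toluene, and eight of ten stay within 0.5 kcal/mol of that; a single barrier is another matter: its median move, 1.4 kcal/mol, is at least twice the gap's, 0.2 kcal/mol; the 0.5 kcal/mol comes from the spread of the gaps' moves and says nothing of the error of the continuum model.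

Worked on this pair: a move of 0.3 kcal/mol, within the allowance of 0.5 kcal/mol; the pair's order holds: the pentafluorophenyl member has the lower barrier in the gas phase and in the conductor-like model of toluene.

How often such an estimate holds was counted on some computed cases of the class; for further cases it may hold less often.

The gas-phase barriers are better taken from ωB97M-V/def2-TZVP, which on the same geometries gives 31.5 kcal/mol for the pentafluorophenyl member and 32.4 kcal/mol for the tert-butyl member.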